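`C[CH:2]=[N+:6]=[N-:8].C[C:7]([N+](=O)[O-])=[CH2:3]`

Student: When somebody quotes the barrier of this cycloaddition, which number do they mean?

Tutor: Look at the ring in which the bonds change. Five atoms make it up: C2, N6 and N8 come from `C[CH:2]=[N+:6]=[N-:8]`, and C7 and C3 come from `C[C:7]([N+](=O)[O-])=[CH2:3]`. C2-C3 forms and N8-C7 forms, and with these two new bonds the ring is closed. In the drawn product `C[C@@H:2]1[N:6]=[N:8][C@:7](C)([N+](=O)[O-])[CH2:3]1` C2-N6 drops to a single bond, and C3-C7 drops to a single bond as well. C7 keeps its methyl group and its nitro group, C2 keeps its methyl group, and C3 stays a methylene carbon. All of this goes through one saddle point, so your question splits into smaller ones. How high is the climb? From where is it counted? Does the number stay put when the same structures are given to another method, or placed in a solvent model?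

A number means nothing until its convention is fixed, and mine is this: unless something else is named, an energy here is an electronic energy at ωB97M-V/def2-TZVP on geometries from B3LYP-D3(BJ)/def2-SVP in the gas phase, and a barrier is counted from the separated molecules. Under that convention the saddle point stands for a barrier in electronic energy above the separated molecules at ωB97M-V/def2-TZVP//B3LYP-D3(BJ)/def2-SVP in the gas phase that comes to 5.8 kcal/mol.

Now the starting point of the count. Two molecules that approach each other can settle into a complex on the way to the saddle point, and that complex is a zero of its own. Counting from it, the same saddle point shows a barrier in electronic energy above the complex of the two partners at ωB97M-V/def2-TZVP//B3LYP-D3(BJ)/def2-SVP in the gas phase that comes to 10.9 kcal/mol. For the method that supplied the geometries, counted from the complex of the two partners the barrier in electronic energy at B3LYP-D3(BJ)/def2-SVP in the gas phase is 7.1 kcal/mol higher than counted from the separated molecules. The depth of the complex is no sharp number here: in a double-zeta basis close partners borrow each other's basis functions, and that lowers both the complex and the transition state by a few kcal/mol against the separated molecules.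

Next comes the method. With the geometries frozen, keeping the structures of the saddle point and of the minima on both sides as B3LYP-D3(BJ)/def2-SVP gave them, the barrier in electronic energy above the separated molecules in the gas phase is 1.9 kcal/mol at B3LYP-D3(BJ)/def2-SVP, 8.2 kcal/mol at B3LYP/6-31G(d), 4.3 kcal/mol at B3LYP-D3(BJ)/def2-TZVP and 5.8 kcal/mol at ωB97M-V/def2-TZVP. Taking the geometry's own method as the reference, set against B3LYP-D3(BJ)/def2-SVP, B3LYP/6-31G(d)//B3LYP-D3(BJ)/def2-SVP raises the barrier, counted from the separated molecules, by 6.3 kcal/mol, both in electronic energy in the gas phase. In the same way, set against B3LYP-D3(BJ)/def2-SVP, B3LYP-D3(BJ)/def2-TZVP//B3LYP-D3(BJ)/def2-SVP raises the barrier, counted from the separated molecules, by 2.4 kcal/mol, both in electronic energy in the gas phase.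

The surroundings remain, and here I have two solvents, each described by two models. For toluene, going from the gas phase to a conductor-like polarizable continuum model of toluene at B3LYP-D3(BJ)/def2-SVP, in electronic energy, moves the barrier, counted from the separated molecules, by 0.6 kcal/mol, which counts as about the same. With the other model of that solvent, going from the gas phase to the SMD (solvation model based on density) continuum model of toluene at B3LYP-D3(BJ)/def2-SVP, in electronic energy, moves the barrier, counted from the separated molecules, by 0.5 kcal/mol, which counts as about the same. For acetonitrile, going from the gas phase to a conductor-like polarizable continuum model of acetonitrile at B3LYP-D3(BJ)/def2-SVP, in electronic energy, lowers the barrier, counted from the separated molecules, by 1.5 kcal/mol. Finally, going from the gas phase to the SMD (solvation model based on density) continuum model of acetonitrile at B3LYP-D3(BJ)/def2-SVP, in electronic energy, lowers the barrier, counted from the separated molecules, by 1.8 kcal/mol.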